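Look at the drawing first: `C1CC1C[CH2:1][N+:7]#[C-:9]>>C1CC1C[CH2:1][C:9]#[N:7]`. On the left, the chain ends at a methylene carbon, C1, and C1 is bonded to N7. N7 carries a formal plus charge and is triple-bonded to C9, the terminal carbon, which carries a formal minus charge, so this end of the molecule is an isocyanide group. Next to C1 stands a second methylene group, and that group is bonded to a cyclopropane ring. That ring has three carbons, and none of them is labelled. On the right, the same atoms are all there, joined differently. C1 is now bonded to C9, C9 is triple-bonded to N7, and N7 ends the chain, so this end is a cyano group with no formal charges. One molecule goes in and one comes out, with no reagent in the drawing, and the product is an isomer of the starting material. Two bonds change: C1-C9 forms and C1-N7 breaks. The triple bond of the end group is drawn on both sides of the arrow, so that group stays intact as drawn, and C1 trades one of its atoms for the other as its neighbour. Neither the ring nor the second methylene group has a bond that changes as drawn. As someone who makes molecules, I want one thing from this drawing: what does it cost to move C1 from N7 to C9?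

Each number in a solvent rests on single points at the gas-phase geometries, in electronic energy at B3LYP-D3(BJ)/def2-SVP, and is set against the gas phase; the barrier is counted from the minimum at the reactant end of the path; up to 0.5 kcal/mol counts as about the same. In the calculation, the move of C1 from N7 to C9 has a barrier of 43.4 kcal/mol in the gas phase. The reactant end of this path is the isocyanide as drawn, and the other end is the nitrile. Acetonitrile raises the barrier by 0.5 kcal/mol in the conductor-like model and lowers it by 0.1 kcal/mol in SMD: both count as about the same as in the gas phase. The cyclopropane ring stays closed on both sides of the arrow. Toluene raises the barrier by 0.2 kcal/mol in the conductor-like model and lowers it by 0.1 kcal/mol in SMD: both count as about the same as in the gas phase. Between the two solvents in the conductor-like model the barrier differs by 0.3 kcal/mol, which counts as about the same. C1 keeps its two hydrogens and its bond to the second methylene group on both sides of the arrow. The charges are IAO charges. The labelled atoms are C1, the methylene carbon of the chain, N7, the nitrogen of the end group, and C9, the carbon of that group; at them C1-C9 forms and C1-N7 breaks. Signs aside, the labelled atoms bear about as much charge at the transition state as at the reactant end of the path. Take 100 steps computed alike whose labelled atoms bear about as much charge, signs aside, at the transition state: acetonitrile in the conductor-like model lowers the barrier in 51 of them, leaves it about the same in 33 and raises it in 16; this step is among the 33 with about the same barrier; in SMD acetonitrile leaves this step's barrier about the same.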